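`C/[N:5]=[N+:7](\C)[N-:4]C(=O)C(F)(F)F.Br[C:1]#[CH:9]>>C[N:5]1[N:7](C)[N:4](C(=O)C(F)(F)F)[C:1](Br)=[CH:9]1`

`C/[N:5]=[N+:7](\C)[N-:4]c1c(F)c(F)c(F)c(F)c1F.Br[C:1]#[CH:9]>>C[N:5]1[N:7](C)[N:4](c2c(F)c(F)c(F)c(F)c2F)[C:1](Br)=[CH:9]1`

The two reactions drawn here belong to one class: read from left to right, each is a 1,3-dipolar cycloaddition of an azimine to an alkyne.

The trifluoroacetyl member and the pentafluorophenyl member share one alkyne and one azimine chain. The alkyne carries bromine on C1 and hydrogen on C9. The azimine is a chain of three nitrogens, N5, N7 and N4, with a methyl group on N5 and another on N7; N7 bears the formal positive charge, N4 bears the formal negative charge, and N5-N7 is drawn as a double bond. In both members two new bonds form: N5-C9 joins the methyl-bearing end of the chain to the alkyne carbon that carries hydrogen, and N4-C1 joins the other end to the alkyne carbon that carries bromine. No bond breaks as drawn. N5-N7 drops to a single bond, and C9-C1, a triple bond in the alkyne, is a double bond in the product. The one group that is changed sits on N4, an atom that gains a bond: in the trifluoroacetyl member it is a trifluoroacetyl group, bonded through its carbonyl carbon, and in the pentafluorophenyl member it is a pentafluorophenyl group, a six-membered carbon ring with five fluorine atoms, bonded through its sixth ring carbon. Each product is a neutral five-membered ring of N5, N7, N4, C1 and C9, with the changed group on N4, bromine on C1 and hydrogen on C9.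

Two barriers that lie 1.0 kcal/mol or less apart count as too close to call; the two barriers have the same kind of zero: the separated molecules; the energies at both levels rest on the geometries optimised at B3LYP-D3(BJ)/def2-SVP; all barriers here are electronic energies in the gas phase. For the trifluoroacetyl member the barrier at B3LYP/def2-SVP is 16.5 kcal/mol, for the pentafluorophenyl member it is 20.5 kcal/mol: the two lie 4.0 kcal/mol apart, and the trifluoroacetyl member has the lower barrier. The barriers at B3LYP-D3(BJ)/def2-SVP are 7.8 kcal/mol for the trifluoroacetyl member and 11.8 kcal/mol for the pentafluorophenyl member: the two lie 4.0 kcal/mol apart, and the trifluoroacetyl member has the lower barrier. The change from B3LYP/def2-SVP to B3LYP-D3(BJ)/def2-SVP moves the trifluoroacetyl member's barrier by -8.7 kcal/mol and the pentafluorophenyl member's by -8.7 kcal/mol; the gap, the pentafluorophenyl member's barrier less the trifluoroacetyl member's, stays at +4.0 kcal/mol: unchanged to the tenth. Across 354 counted pairs of 297 reactions in this class, a barrier's move has a median size of 8.6 kcal/mol, a gap's move one of 0.4 kcal/mol, and eight of ten gaps move by no more than 0.8 kcal/mol; where the gap is called at B3LYP/def2-SVP, in 214 pairs, the order holds at B3LYP-D3(BJ)/def2-SVP in 196, turns in 2 and is too close to call in 16; this pair is one of those counted. Should a further pair of this class come up, take the gap at B3LYP/def2-SVP as the estimate of the gap at B3LYP-D3(BJ)/def2-SVP, usually to within 0.8 kcal/mol; the barriers themselves move at least twice as far: 8.6 kcal/mol in the median against 0.4 kcal/mol; how true either level is lies outside these numbers. This pair's gap moves by 0.0 kcal/mol, within the allowance of 0.8 kcal/mol; the order of the two holds, with the trifluoroacetyl member the lower at B3LYP/def2-SVP as at B3LYP-D3(BJ)/def2-SVP.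

How often such an estimate holds was counted on some computed cases of the class; for further cases it may hold less often.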